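The question is what barrier and what reaction energy the step `CCC(=O)[C:5]1=[CH:8][CH2:9][S:4](=O)(=O)[C:6]1(C)C>>CCC(=O)[C:5]([CH:8]=[CH2:9])=[C:6](C)C.O=[S:4]=O` has at each level of theory applied to its optimised structures.

Two bonds have to break, C9-S4 and C6-S4, and the drawing has none that forms between atoms unbonded before. The five-membered ring of the reactant holds S4, C6, C5, C8 and C9. S4 carries two oxygens, C6 two methyl groups and C5 the ketone side chain. With both bonds to S4 gone, the ring is open and S4 leaves with its two oxygens. The four carbons that stay behind form an open chain, in which C8-C5 drops to a single bond, C9-C8 rises to a double bond and C5-C6 rises to a double bond.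

The step drawn here, read from left to right, is a cheletropic loss of sulfur dioxide from a 3-sulfolene to a diene.

The saddle point and the minima on both sides were optimised at B3LYP-D3(BJ)/def2-SVP, and each other level enters as a single point on those geometries. Three questions are open. How high is the barrier at each level? What reaction energy does each level give? By how much does each level differ from the geometry's own?

Unless something else is named, barriers are counted from the reactant at its lowest located minimum and given in electronic energy, in the gas phase, at B3LYP-D3(BJ)/def2-SVP. The step faces a 24.5 kcal/mol barrier above the reactant at its lowest located minimum, in electronic energy at B3LYP-D3(BJ)/def2-SVP in the gas phase. Changing only the basis set brings a 28.7 kcal/mol barrier above the reactant at its lowest located minimum, in electronic energy at B3LYP-D3(BJ)/def2-TZVP//B3LYP-D3(BJ)/def2-SVP in the gas phase. The next level on the list brings a 36.4 kcal/mol barrier above the reactant at its lowest located minimum, in electronic energy at PBE0-D3(BJ)/def2-TZVP//B3LYP-D3(BJ)/def2-SVP in the gas phase. The calculation then finds a 36.0 kcal/mol barrier above the reactant at its lowest located minimum, in electronic energy at M06-2X/def2-TZVP//B3LYP-D3(BJ)/def2-SVP in the gas phase. Another level with that basis set yields a 38.4 kcal/mol barrier above the reactant at its lowest located minimum, in electronic energy at ωB97M-V/def2-TZVP//B3LYP-D3(BJ)/def2-SVP in the gas phase. The remaining level has a basis set of its own and arrives at a 34.6 kcal/mol barrier above the reactant at its lowest located minimum, in electronic energy at ωB97X-D/6-311+G(d,p)//B3LYP-D3(BJ)/def2-SVP in the gas phase.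

Now the two sides of the step, taken in the same order of levels. The geometry's own level has a reaction energy that comes to 15.5 kcal/mol between the separate, relaxed molecules of the two sides, in electronic energy at B3LYP-D3(BJ)/def2-SVP in the gas phase. The changed basis set brings a reaction energy that comes to 16.6 kcal/mol between the separate, relaxed molecules of the two sides, in electronic energy at B3LYP-D3(BJ)/def2-TZVP//B3LYP-D3(BJ)/def2-SVP in the gas phase. Next stands a reaction energy that comes to 28.0 kcal/mol between the separate, relaxed molecules of the two sides, in electronic energy at PBE0-D3(BJ)/def2-TZVP//B3LYP-D3(BJ)/def2-SVP in the gas phase. The calculation continues with a reaction energy that comes to 21.3 kcal/mol between the separate, relaxed molecules of the two sides, in electronic energy at M06-2X/def2-TZVP//B3LYP-D3(BJ)/def2-SVP in the gas phase. After that comes a reaction energy that comes to 21.6 kcal/mol between the separate, relaxed molecules of the two sides, in electronic energy at ωB97M-V/def2-TZVP//B3LYP-D3(BJ)/def2-SVP in the gas phase. The series closes with a reaction energy that comes to 17.0 kcal/mol between the separate, relaxed molecules of the two sides, in electronic energy at ωB97X-D/6-311+G(d,p)//B3LYP-D3(BJ)/def2-SVP in the gas phase.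

That leaves the barrier at each level set beside the barrier at the geometry's own level. For the basis set, set against B3LYP-D3(BJ)/def2-SVP, B3LYP-D3(BJ)/def2-TZVP//B3LYP-D3(BJ)/def2-SVP raises the barrier, counted from the reactant at its lowest located minimum, by 4.2 kcal/mol; both barriers are in electronic energy in the gas phase. Turning to the next level, set against B3LYP-D3(BJ)/def2-SVP, PBE0-D3(BJ)/def2-TZVP//B3LYP-D3(BJ)/def2-SVP raises the barrier, counted from the reactant at its lowest located minimum, by 11.9 kcal/mol; both barriers are in electronic energy in the gas phase. In the same way, set against B3LYP-D3(BJ)/def2-SVP, M06-2X/def2-TZVP//B3LYP-D3(BJ)/def2-SVP raises the barrier, counted from the reactant at its lowest located minimum, by 11.5 kcal/mol; both barriers are in electronic energy in the gas phase. Then, set against B3LYP-D3(BJ)/def2-SVP, ωB97M-V/def2-TZVP//B3LYP-D3(BJ)/def2-SVP raises the barrier, counted from the reactant at its lowest located minimum, by 13.9 kcal/mol; both barriers are in electronic energy in the gas phase. For the remaining level, set against B3LYP-D3(BJ)/def2-SVP, ωB97X-D/6-311+G(d,p)//B3LYP-D3(BJ)/def2-SVP raises the barrier, counted from the reactant at its lowest located minimum, by 10.1 kcal/mol; both barriers are in electronic energy in the gas phase.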